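Notes to self on the ring opening of `CC[C@H]1CCCO1`, with labels `CC[C@H]1C[CH2:1][CH2:2][O:6]1`. Start from what is drawn. The reactant is a five-membered ring holding one oxygen, O6. O6 has two carbon neighbours in the ring: C2, a methylene carbon that carries H2, and the stereocentre that bears the ethyl group. C1 is the ring methylene next to C2 on the side away from O6. The ethyl group therefore sits on neither reacting carbon; it is on the other side of O6.

The product is `CCC(C[CH3:1])[O+:6]=[CH-:2]`. Reading across, three things happen in the same step. C1-C2 breaks, so the ring opens. C2-H2 breaks and C1-H2 forms, so the hydrogen moves from C2 to its neighbour C1, which turns C1 into the methyl end of a second ethyl arm. C2 is left with one hydrogen, a formal negative charge and O6 as its only heavy neighbour, and O6 carries the formal positive charge. C2-O6 rises to a double bond in the drawing. At the saddle point the reacting atoms C1, C2 and H2 form a ring of three atoms.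

Open questions for these notes: how high is the climb to that saddle point, where does the open product lie against the ring, and how does each number move when the level is changed on the same set of optimised structures?

Convention for everything below: the level is B3LYP-D3(BJ)/def2-SVP in the gas phase and the energies are given in electronic energy, unless something else is named; a barrier is counted from the minimum at the reactant end of the path. For the climb the calculation gives a barrier of 80.8 kcal/mol in electronic energy above the minimum at the reactant end of the path at B3LYP-D3(BJ)/def2-SVP in the gas phase. For the product end it gives a 63.9 kcal/mol reaction energy in electronic energy between the minima at the two ends of the path at B3LYP-D3(BJ)/def2-SVP in the gas phase.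

Next, the same level with its dispersion term taken out. The calculation then gives a barrier of 81.3 kcal/mol in electronic energy above the minimum at the reactant end of the path at B3LYP/def2-SVP//B3LYP-D3(BJ)/def2-SVP in the gas phase. On the size of that change, at B3LYP-D3(BJ)/def2-SVP, in electronic energy, the D3(BJ) dispersion term moves the barrier, counted from the minimum at the reactant end of the path, by 0.5 kcal/mol, which counts as about the same. The product end comes out as a 64.0 kcal/mol reaction energy in electronic energy between the minima at the two ends of the path at B3LYP/def2-SVP//B3LYP-D3(BJ)/def2-SVP in the gas phase.

Now the two single-point levels with the other basis set. The calculation gives a barrier of 84.0 kcal/mol in electronic energy above the minimum at the reactant end of the path at M06-2X/def2-TZVP//B3LYP-D3(BJ)/def2-SVP in the gas phase. As a shift, set against B3LYP-D3(BJ)/def2-SVP, M06-2X/def2-TZVP//B3LYP-D3(BJ)/def2-SVP raises the barrier, counted from the minimum at the reactant end of the path, by 3.2 kcal/mol, both in electronic energy in the gas phase. Its value for the product end is a 64.3 kcal/mol reaction energy in electronic energy between the minima at the two ends of the path at M06-2X/def2-TZVP//B3LYP-D3(BJ)/def2-SVP in the gas phase.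

The remaining level gives a barrier of 83.7 kcal/mol in electronic energy above the minimum at the reactant end of the path at ωB97M-V/def2-TZVP//B3LYP-D3(BJ)/def2-SVP in the gas phase. For the product end it gives a 63.3 kcal/mol reaction energy in electronic energy between the minima at the two ends of the path at ωB97M-V/def2-TZVP//B3LYP-D3(BJ)/def2-SVP in the gas phase. As a shift, set against B3LYP-D3(BJ)/def2-SVP, ωB97M-V/def2-TZVP//B3LYP-D3(BJ)/def2-SVP raises the barrier, counted from the minimum at the reactant end of the path, by 2.9 kcal/mol, both in electronic energy in the gas phase.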